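What sits on or next to the reacting atoms in `C[C:7]1=[C:4](c2cccnc2)[CH2:8][CH:11]=[CH:10][CH2:9]1>>C[c:7]1[c:4](-c2cccnc2)[cH:8][cH:11][cH:10][cH:9]1.[H][H]`? The departing hydrogens H8 and H9 stand on C8 and C9, two methylene carbons of the ring that carry no group beyond their hydrogens. The neighbours of C8 are C4 and C11. C4 bears a pyridine ring, joined through a carbon that is separated from the ring nitrogen by one further carbon, and C11 bears a hydrogen. The neighbours of C9 are C7 and C10. C7 bears a methyl group, and C10 bears a hydrogen.

The step drawn here, read from left to right, is a loss of dihydrogen from a cyclohexa-1,4-diene to an arene.

How is the ring of the reactant `C[C:7]1=[C:4](c2cccnc2)[CH2:8][CH:11]=[CH:10][CH2:9]1` built? It has six carbons, and going round it one meets C7, C4, C8, C11, C10 and C9, with C9 closing back onto C7. C4-C7 and C10-C11 are drawn double. C8-C4, C8-C11, C7-C9 and C9-C10 are drawn single. C8 and C9 are kept apart by two atoms on either way round: C4 and C7 on one side, C11 and C10 on the other.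

Which bonds form and which break? Two bonds break, H8-C8 and C9-H9, and one forms, H8-H9. The new bond joins the two hydrogens that came from the two methylene carbons, and they depart as the molecule `[H][H]`. Each of C8 and C9 keeps its other hydrogen, and no bond between ring carbons is made or cut in the drawing.

What becomes of the ring? The product `Cc1ccccc1-c1cccnc1` is an arene. Each of the ring bonds named above is now a bond of that arene ring, whether it was drawn single or double in the reactant.

What stays as it was? The methyl group remains on C7 and the pyridine ring remains on C4, so the two groups stand on adjacent ring carbons in the product as they did in the reactant. The pyridine ring is drawn alike on both sides of the arrow.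

Are the two hydrogen-bearing ends alike? Each is flanked by one substituted carbon and one carbon bearing a hydrogen. They differ in that substituted neighbour: C8 stands next to the carbon with the pyridine ring, and C9 stands next to the carbon with the methyl group.

Energies are electronic, at B3LYP-D3(BJ)/def2-SVP in the gas phase, counted from the minimum at the reactant end of the path; how far a bond has come means the share made of its change in Wiberg bond order between the path's two ends. This step's barrier is 45.2 kcal/mol and its reaction energy -2.5 kcal/mol. The saddle point has H8-H9 at 1.03 Å (bond order 0.43), H8-C8 at 1.50 Å (bond order 0.46) and C9-H9 at 1.50 Å (bond order 0.46). On the mean the three forming and breaking bonds have come 48% of their way at the saddle point; the 113 steps of its class computed alike show a median of 48%, eight of ten between 46% and 48%: this step lies at the upper edge of that span, within a point of its end. These steps split at their median reaction energy, -2.4 kcal/mol: the more downhill half has its saddle points at a median of 47%, the other half at 48%: within a point of each other: in this class the two halves do not part; this step is of the more downhill half. Three classes computed alike, in the order of their median reaction energies, each with that median and with the median of how far the bonds have come at its saddle points: a 1,3-dipolar cycloaddition of a nitrile ylide to an imine, 35 steps: -56.2 kcal/mol, 26%; a hetero-Diels-Alder reaction of a diene with a heterodienophile, 617 steps: -15.4 kcal/mol, 43%; this step's class, 113 steps: -2.4 kcal/mol, 48%. Within 2 points of the median of this step's class: there lie eight of ten or more of its steps, and so much a next step of the class has to allow for.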